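Look at what sits on the reacting atoms in `[CH4:9].C=[C:6]=[N+:3]=[C-:8]C>>C=[C:6](/[N:3]=[CH:8]/C)[CH3:9]`: C8 carries a methyl group, C6 a methylene end, and C9 has hydrogens alone. What changes in this step is this: a carbon-carbon bond forms, a carbon-hydrogen bond forms, a carbon-hydrogen bond breaks and a carbon-nitrogen double bond becomes a single bond; the class of this step holds steps that start from two molecules, taken from a public data set and computed anew, that share one pattern of such changes with it. In the steps of one class the same bonds change and the same ones share an atom; the members have at most 9 non-hydrogen atoms.

What are the two molecules? One is methane, with C9 as its carbon and H9 as one of its four hydrogens. The other is an open chain of five heavy atoms: the methylene end, C6, N3, C8 and the methyl group. Its drawing has double bonds from the methylene carbon to C6, from C6 to N3 and from N3 to C8, with a formal positive charge on N3 and a formal negative charge on C8. Neither C6 nor C8 bears a hydrogen as drawn. What happens to methane? C9-H9 breaks, and its two parts land on the two carbons that flank N3. H9 goes to C8, where C8-H9 forms. C9 goes to C6, where C9-C6 forms. And at the nitrogen? C6-N3 drops to a single bond. What is new in the product? C6 now bears a methyl group built on C9, C8 bears the former H9 beside its methyl group, and the formal charges are gone.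

The geometries come from B3LYP-D3(BJ)/def2-SVP; the barriers, electronic energies in the gas phase, count from the separated molecules. The barrier of this step: 31.0 kcal/mol at M06-2X/def2-TZVP; 29.2 kcal/mol at ωB97M-V/def2-TZVP; the move, -1.8 kcal/mol. The 54 steps of its class computed alike show -1.4 kcal/mol in the median for that change, eight of ten between -2.1 kcal/mol and -0.5 kcal/mol: this step lies inside that span. In eight of ten or more of these steps the class's median, added to the barrier at M06-2X/def2-TZVP, gave the barrier at ωB97M-V/def2-TZVP to within 0.9 kcal/mol: on a next step of the class computed alike allow for that much. Left as it stands, this step's 31.0 kcal/mol at M06-2X/def2-TZVP lies 1.8 kcal/mol from its barrier at ωB97M-V/def2-TZVP; the class's median added gives a sum of 29.6 kcal/mol, 0.4 kcal/mol away: within the allowance. The 54 steps counted include this step.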